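On seeing the two structures, the forecaster thought of a dihydrogen molecule adding across the two ends of a conjugated four-atom chain. What can be read off the drawing? The reaction is `C/[C:1]([C:7](N)=[O:8])=[CH:6]\N.[H][H]>>C/[C:1](=[C:7](\N)[OH:8])[CH2:6]N`. The bond Ha-Hb breaks, C6-Hb forms at the carbon that bears an amino group, and O8-Ha forms at the amide oxygen. Inside the chain, C6-C1 drops to a single bond, C7-C1 rises to a double bond, and C7-O8 drops to a single bond. The six reacting atoms close a ring at the transition state. To fix the names: partner A is `[H][H]`, which bears Hb and Ha, and partner B is `C/[C:1](=[CH:6]\N)[C:7](N)=[O:8]`, which bears C1, C6, C7 and O8.

How high would the climb be? The forecaster reasoned that the amino group on C6 and the amide oxygen would stabilise a separation of charge at both ends of the chain. It expected Hb to travel with the character of a hydride and Ha with that of a proton, and it thought that this would ease the addition. Against that, the forecaster argued that dihydrogen should be a poor partner, since its bond was thought to be strong and its empty orbital hard to reach. The barrier was therefore expected to stay high in absolute terms.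

What would the geometry look like? The forecaster pictured the bond between the two hydrogens as stretched but still present. It reasoned that a bond from hydrogen to an alkene carbon should form late against the bond to oxygen, so the contact at C6 was expected to be still long. Overall the forecaster judged that the saddle point would lie midway between the two ends of the path.

What has to be known to test the geometry? The three distances. The calculation gives C6-Hb at 1.67 Å and O8-Ha at 1.21 Å and Ha-Hb at 1.03 Å at the transition state. For scale, the hydrogen molecule begins with Ha-Hb measuring 0.77 Å at the reactant end of the path, and the finished bonds show C6-Hb measuring 1.12 Å at the product end of the path and O8-Ha measuring 0.97 Å.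

How far has each bond come? A definition is needed here: by bond order is meant the Wiberg bond order in the IAO basis, by charge the IAO charge, at B3LYP-D3(BJ)/def2-SVP. With that settled, C6-Hb stands at 38% of its change in bond order at the transition state, while O8-Ha stands at 53% of its change in bond order and Ha-Hb stands at 59% of its change in bond order. The calculation adds that at the transition state, Ha-Hb is further along than C6-Hb. Over all three, on average the three forming and breaking bonds stand at 50% of their change in bond order at the transition state. As for the course of the path, along the path the bonds change in one stage, and the calculation gives a synchronicity of 0.88 at the transition state.

Do the two hydrogens take on opposite charge? At the start the calculation finds -0.04 e on Hb at the reactant end of the path and 0.03 e on Ha. At the saddle point it finds -0.18 e on Hb at the transition state and 0.21 e on Ha.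

Which way do the frontier orbitals point? According to the calculation, the gap from the HOMO of partner B to the LUMO of partner A at B3LYP-D3(BJ)/def2-SVP, 7.5 eV, is smaller than the gap from the HOMO of partner A to the LUMO of partner B at B3LYP-D3(BJ)/def2-SVP, 11.7 eV.

Now the energy, and a convention is needed for it: the level is ωB97M-V/def2-TZVP//B3LYP-D3(BJ)/def2-SVP in the gas phase and the energies are given in electronic energy, unless something else is named; a barrier is counted from the complex of the two partners. The calculation gives a barrier of 41.3 kcal/mol in electronic energy above the complex of the two partners at ωB97M-V/def2-TZVP//B3LYP-D3(BJ)/def2-SVP in the gas phase. How much does that number depend on the functional? Here the same saddle point gives a barrier in electronic energy above the complex of the two partners in the gas phase of 37.8 kcal/mol at B3LYP-D3(BJ)/def2-SVP, 42.1 kcal/mol at M06-2X/def2-TZVP and 41.3 kcal/mol at ωB97M-V/def2-TZVP. Across the whole step the calculation gives a reaction energy of 0.3 kcal/mol in electronic energy between the minima at the two ends of the path at ωB97M-V/def2-TZVP//B3LYP-D3(BJ)/def2-SVP in the gas phase. What does it cost to bend each molecule into its shape at the saddle point? The calculation finds that the electronic distortion energy of partner B at B3LYP-D3(BJ)/def2-SVP in the gas phase, 22.0 kcal/mol, is larger than that of partner A, 17.6 kcal/mol. Set against these costs it gives an electronic interaction energy of -4.2 kcal/mol between the two distorted partners at the transition state at B3LYP-D3(BJ)/def2-SVP in the gas phase.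

There remain the four items, one at a time. On the barrier: the blind forecast of 38.0 kcal/mol for the barrier in electronic energy above the complex of the two partners at ωB97M-V/def2-TZVP//B3LYP-D3(BJ)/def2-SVP in the gas phase came out 3.3 kcal/mol too low. On the bond at carbon: the blind forecast of 1.45 Å for C6-Hb at the transition state came out 0.22 Å too short. On the bond between the hydrogens: the forecast of 1.05 Å for Ha-Hb came out 0.02 Å too long, which counts as a hit. On the position of the saddle point: the blind forecast that the transition state would be central holds: this is a central transition state.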